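Notes to self, the structures as drawn: `Fc1cc(F)cc(C[C:3]#[CH:8])c1.C[S:2][OH:4]>>C[S@:2]([C:3](Cc1cc(F)cc(F)c1)=[CH2:8])=[O:4]`. On the left, C3 and C8 are the two carbons of a terminal alkyne. C8 carries its own hydrogen; C3 carries a methylene group that links it to a benzene ring with two fluorines. The second molecule is small: S2 bears a methyl group and O4, and O4 bears H4. On the right, C3 is bonded to S2 and to the same methylene group, and C8 is a methylene end that holds the former H4 beside its own hydrogen. S2 keeps its methyl group and O4, now drawn double to it. So C8-H4 and C3-S2 form, O4-H4 breaks, and C8-C3 goes from drawn triple to drawn double.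

As drawn, from left to right, this step is a syn addition of a sulfenic acid to an alkyne over five centres, giving the vinyl sulfoxide.

How high is the barrier of this step? How much does the answer depend on the kind of energy quoted, and on the level used for the same structures?

The convention comes in here: barriers are counted from the separated molecules; unless something else is named they are given in electronic energy, in the gas phase, at ωB97M-V/def2-TZVP//B3LYP-D3(BJ)/def2-SVP. On that footing, the calculation finds a barrier above the separated molecules, in electronic energy at ωB97M-V/def2-TZVP//B3LYP-D3(BJ)/def2-SVP in the gas phase that comes to 11.1 kcal/mol.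

Now the kinds of energy, one at a time. Zero-point energy is the next term, and with it the step has a barrier above the separated molecules, in electronic energy with zero-point energy at ωB97M-V/def2-TZVP//B3LYP-D3(BJ)/def2-SVP in the gas phase that comes to 10.0 kcal/mol. Going from electronic energy to electronic energy with zero-point energy at B3LYP-D3(BJ)/def2-SVP in the gas phase lowers the barrier, counted from the separated molecules, by 1.1 kcal/mol.

The enthalpy of activation is the enthalpy of the saddle point minus that of the separated molecules, with zero-point, thermal and pressure-volume terms included. In enthalpy the step shows a barrier above the separated molecules, in enthalpy at ωB97M-V/def2-TZVP//B3LYP-D3(BJ)/def2-SVP in the gas phase that comes to 9.2 kcal/mol. Going from electronic energy to enthalpy at B3LYP-D3(BJ)/def2-SVP in the gas phase lowers the barrier, counted from the separated molecules, by 1.9 kcal/mol.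

Free energy is the next stop, where the step shows a barrier above the separated molecules, in free energy (harmonic, 1 atm) at ωB97M-V/def2-TZVP//B3LYP-D3(BJ)/def2-SVP in the gas phase that comes to 23.1 kcal/mol. Going from electronic energy to free energy (harmonic, 1 atm) at B3LYP-D3(BJ)/def2-SVP in the gas phase raises the barrier, counted from the separated molecules, by 12.0 kcal/mol. The low modes get their own treatment in the next variant, which has a barrier above the separated molecules, in free energy (low modes after Grimme, 1 atm) at ωB97M-V/def2-TZVP//B3LYP-D3(BJ)/def2-SVP in the gas phase that comes to 23.7 kcal/mol. Going from electronic energy to free energy (low modes after Grimme, 1 atm) at B3LYP-D3(BJ)/def2-SVP in the gas phase raises the barrier, counted from the separated molecules, by 12.6 kcal/mol.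

The standard state is the last setting to change. With harmonic modes the step has a barrier above the separated molecules, in free energy (harmonic, 1 M) at ωB97M-V/def2-TZVP//B3LYP-D3(BJ)/def2-SVP in the gas phase that comes to 21.2 kcal/mol. Going from electronic energy to free energy (harmonic, 1 M) at B3LYP-D3(BJ)/def2-SVP in the gas phase raises the barrier, counted from the separated molecules, by 10.1 kcal/mol. With the low-mode treatment it has a barrier above the separated molecules, in free energy (low modes after Grimme, 1 M) at ωB97M-V/def2-TZVP//B3LYP-D3(BJ)/def2-SVP in the gas phase that comes to 21.8 kcal/mol. Going from electronic energy to free energy (low modes after Grimme, 1 M) at B3LYP-D3(BJ)/def2-SVP in the gas phase raises the barrier, counted from the separated molecules, by 10.7 kcal/mol.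

Now the same geometries at other levels. One set of structures, the saddle point and the minima on both sides as optimised at B3LYP-D3(BJ)/def2-SVP, gives a barrier in electronic energy above the separated molecules in the gas phase of 4.8 kcal/mol at B3LYP-D3(BJ)/def2-SVP, 4.9 kcal/mol at B3LYP-D3(BJ)/6-31G(d), 6.9 kcal/mol at B3LYP-D3(BJ)/def2-TZVP, 11.2 kcal/mol at ωB97X-D/def2-TZVP and 11.1 kcal/mol at ωB97M-V/def2-TZVP. Each level can also be set against the one that made the geometries. Set against B3LYP-D3(BJ)/def2-SVP, B3LYP-D3(BJ)/6-31G(d)//B3LYP-D3(BJ)/def2-SVP moves the barrier, counted from the separated molecules, by 0.1 kcal/mol, which counts as about the same, both in electronic energy in the gas phase. Then, set against B3LYP-D3(BJ)/def2-SVP, B3LYP-D3(BJ)/def2-TZVP//B3LYP-D3(BJ)/def2-SVP raises the barrier, counted from the separated molecules, by 2.1 kcal/mol, both in electronic energy in the gas phase. And set against B3LYP-D3(BJ)/def2-SVP, ωB97X-D/def2-TZVP//B3LYP-D3(BJ)/def2-SVP raises the barrier, counted from the separated molecules, by 6.4 kcal/mol, both in electronic energy in the gas phase.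

Last, where the step leads: the vinyl sulfoxide on the right. The step shows a reaction energy between the minima at the two ends of the path, in electronic energy at B3LYP-D3(BJ)/def2-SVP in the gas phase that comes to -17.0 kcal/mol. It also shows a reaction energy between the minima at the two ends of the path, in electronic energy at ωB97M-V/def2-TZVP//B3LYP-D3(BJ)/def2-SVP in the gas phase that comes to -23.7 kcal/mol.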